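Notes to self on the ring closure `O[c:7]1[nH][cH:5][cH:4][cH:8]1>>O[C@@:7]12N[C@@H:5]1[CH:4]=[CH:8]2`. What the forecaster could see: the two drawn structures, the list of bonds that change, the level and the medium, and the questions asked. What it could not see: any number of the calculation.

The structures themselves are quickly read. The reactant `O[c:7]1[cH:8][cH:4][cH:5][nH]1` is a five-membered ring with one nitrogen, and C7 carries the hydroxyl group. C7 and C5 are the two carbons next to the nitrogen. In the product `O[C@:7]12[CH:8]=[CH:4][C@H:5]1N2` the bond C7-C5 forms across the ring. That gives a three-membered ring of nitrogen, C7 and C5, joined along C7-C5 to a four-membered ring of C7, C5, C4 and C8. The one double bond left in the drawing is C8-C4.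

Now the forecast. The forecaster pictured the step as a four-electron closure of the chain C5, C4, C8, C7. It reasoned that the ring would force the two ends to turn in opposite senses, the thermally forbidden mode for that electron count. The forecaster argued that three penalties should stack up. It expected the ring to give up its cyclic stabilisation, and it expected the small fused framework to be costly. It also thought that the orbital mismatch would hold back overlap in the closing bond until the geometry came close to that of the product. The hydroxyl group was expected to give no help. From all this the forecaster concluded that the barrier should be very large. The forecaster reasoned that the product would lie high above the reactant, so the transition state should look like the product. On the same grounds it expected C7-C5 to have closed much of the gap toward a single bond at the saddle point.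

Then the calculation. The saddle point has the closing carbons C7 and C5 in a three-membered ring with the nitrogen and carries a single imaginary frequency of 531i cm-1. The geometry there has C7-C5 measuring 1.84 Å at the transition state, against C7-C5 measuring 1.48 Å at the product end of the path. A note on definitions before going on: charges are IAO charges and bond orders are Wiberg bond orders in the IAO basis, at B3LYP-D3(BJ)/def2-SVP. The calculation gives a C7-C5 bond order of 0.45 at the transition state, and C7-C5 has covered 42% of the way to its product bond order. Around the four-carbon chain it gives a C7-C8 bond order of 0.98, a C8-C4 bond order of 1.59 and a C4-C5 bond order of 1.24. On the sequence of events, along the path the bonds change in one stage. The charges on the two closing carbons are worth keeping too. The calculation puts C7 with a charge of 0.26 e at the reactant end of the path and C5 with a charge of -0.12 e. At the saddle point it puts C7 with a charge of 0.44 e at the transition state and C5 with a charge of -0.22 e.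

Now the energies, and the convention for them: what follows is electronic energy at ωB97M-V/def2-TZVP on geometries from B3LYP-D3(BJ)/def2-SVP in the gas phase wherever nothing else is named, with each barrier counted from the minimum at the reactant end of the path. For the climb the calculation gives a barrier of 96.6 kcal/mol in electronic energy above the minimum at the reactant end of the path at ωB97M-V/def2-TZVP//B3LYP-D3(BJ)/def2-SVP in the gas phase. For the whole step it gives a reaction energy of 74.5 kcal/mol in electronic energy between the minima at the two ends of the path at ωB97M-V/def2-TZVP//B3LYP-D3(BJ)/def2-SVP in the gas phase.

The verdicts, guess by guess. On the height: the blind forecast of 88.0 kcal/mol for the barrier in electronic energy above the minimum at the reactant end of the path at ωB97M-V/def2-TZVP//B3LYP-D3(BJ)/def2-SVP in the gas phase came out 8.6 kcal/mol too low. On the closing bond: the blind forecast of 1.85 Å for C7-C5 at the transition state came out 0.01 Å too long, which counts as a hit. On where the saddle point sits along the path: the blind forecast that the transition state would be late does not hold: this is a central transition state.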